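Which bonds change in the step `CC1(C#N)CC[C:5](=[O+:4][O-:1])[CH2:9]C1>>C[C@@]1(C#N)CC[C:5]([O:4][OH:1])=[CH:9]C1`, and what barrier does it have? The reacting atoms sit on a six-membered carbon ring. Ring carbon C5 bears the carbonyl oxide group, with O4 as its central atom, formally positive, and O1 as its end atom, formally negative. C9, a ring methylene next to C5, carries H9 as one of its two hydrogens. A further ring methylene links C9 to the quaternary ring carbon, which stands opposite C5 and holds a methyl group and a cyano group. As drawn, from left to right, this step is a 1,4-shift of a hydrogen from the syn alkyl group of a carbonyl oxide to its end oxygen. The H9-C9 bond breaks and the H9-O1 bond forms, which removes the formal charges on O1 and O4. C9-C5 rises to a double bond, and C5-O4 drops to a single bond. The product has a ring alkene between C5 and C9: C5 now bears a hydroperoxy group through O4, and C9 bears one hydrogen. The ring carbon with the methyl and cyano groups is drawn as a stereocentre in the product. The geometries come from B3LYP-D3(BJ)/def2-SVP; the barriers, electronic energies in the gas phase, count from the reactant at its lowest located minimum. This step's barrier is 15.7 kcal/mol at M06-2X/def2-TZVP and 14.7 kcal/mol at ωB97M-V/def2-TZVP: it moves by -1.0 kcal/mol. In its class 63 steps are computed alike, median move -1.0 kcal/mol; eight of ten moves range from -1.2 kcal/mol to -0.7 kcal/mol: this step lies inside that span. The barrier at ωB97M-V/def2-TZVP of a next step computed alike is estimated by its barrier at M06-2X/def2-TZVP with the class's median added, give or take 0.3 kcal/mol: eight of ten or more of the steps counted came within the allowance. Taken as it is, this step's barrier at M06-2X/def2-TZVP misses the one at ωB97M-V/def2-TZVP by 1.0 kcal/mol; the median puts the sum at 14.7 kcal/mol, a distance of 0.0 kcal/mol: within the allowance. This step is not among the 63 steps counted.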